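Two cyclic sulfones are set side by side here: `N#CC[C@@H]1C=CCS1(=O)=O`, the cyanomethyl member, and `COc1ccccc1[C@@H]1C=CCS1(=O)=O`, the 2-methoxyphenyl member. Each is a five-membered ring with one carbon-carbon double bond and a sulfur carrying two oxygens. The labelled reaction of the cyanomethyl member, `N#CC[C@@H:2]1[CH:9]=[CH:6][CH2:3][S:8]1(=O)=O>>N#CC/[CH:2]=[CH:9]/[CH:6]=[CH2:3].O=[S:8]=O`, fixes the atoms: S8 is bonded to C2 and C3, and C9 and C6 carry the ring double bond. As sulfur dioxide leaves, C2-S8 breaks and C3-S8 breaks, C2-C9 rises to a double bond, C6-C3 rises to a double bond, and C9-C6 drops to a single bond. The varied group sits on C2, an atom that loses its bond to sulfur. In one member the cyano group stands behind a methylene carbon, while in the other an aryl ring is attached to C2 directly and carries a methoxy group on the neighbouring ring position.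

The forecaster reasoned that C2 would gain p-character as its bond to sulfur lengthened. The forecaster argued that a group able to conjugate with that developing orbital would stabilise the transition state. The 2-methoxyphenyl group was thought to do this through its aryl ring. The forecaster assumed that the cyanomethyl group could not conjugate with the developing system, and it reasoned that the saturated methylene carbon would insulate the cyano group from C2. The forecaster concluded that the 2-methoxyphenyl member would have the lower barrier, and it guessed a definite gap between the two barriers.

The level is ωB97M-V/def2-TZVP//B3LYP-D3(BJ)/def2-SVP in the gas phase and the energies are given in electronic energy, unless something else is named; a barrier is counted from the reactant at its lowest located minimum. On the order of the two barriers, the blind forecast that the 2-methoxyphenyl member would have the lower barrier holds: the barrier in electronic energy above the reactant at its lowest located minimum at ωB97M-V/def2-TZVP//B3LYP-D3(BJ)/def2-SVP in the gas phase for the 2-methoxyphenyl member, 29.4 kcal/mol, is lower than that for the cyanomethyl member, 34.2 kcal/mol. The blind forecast of 2.5 kcal/mol for the gap by which the 2-methoxyphenyl member would lie below the other, both barriers taken in electronic energy above the reactant at its lowest located minimum at ωB97M-V/def2-TZVP//B3LYP-D3(BJ)/def2-SVP in the gas phase, came out 2.3 kcal/mol too small. In the calculation, the barrier in electronic energy above the reactant at its lowest located minimum at ωB97M-V/def2-TZVP//B3LYP-D3(BJ)/def2-SVP in the gas phase of the cyanomethyl member lies 4.8 kcal/mol above that of the 2-methoxyphenyl member. For comparison, the barrier in electronic energy above the reactant at its lowest located minimum at B3LYP-D3(BJ)/def2-SVP in the gas phase for the 2-methoxyphenyl member, 16.0 kcal/mol, is lower than that for the cyanomethyl member, 21.1 kcal/mol.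

The varied group stands on C2. The next bond to ask about is C2-S8, and C2-S8 at the transition state of the cyanomethyl member, 2.24 Å, is shorter than that bond at the transition state of the 2-methoxyphenyl member, 2.44 Å. For the other bond to sulfur, C3-S8 at the transition state of the 2-methoxyphenyl member, 2.08 Å, is shorter than that bond at the transition state of the cyanomethyl member, 2.41 Å. By bond order is meant the Wiberg bond order in the IAO basis, at B3LYP-D3(BJ)/def2-SVP. Taking the two breaking bonds as a pair, the mean share of their change in bond order that the two breaking bonds have made at the transition state of the 2-methoxyphenyl member, 46%, is smaller than that at the transition state of the cyanomethyl member, 56%. Bond by bond, C2-S8 is further along than C3-S8 at the transition state of the 2-methoxyphenyl member. As to how evenly the two bonds change, the synchronicity at the transition state of the 2-methoxyphenyl member, 0.71, is smaller than that at the transition state of the cyanomethyl member, 0.87. The transition state is central in both members. The step ends in the diene and sulfur dioxide, and the reaction energy in electronic energy between the separate, relaxed molecules of the two sides at ωB97M-V/def2-TZVP//B3LYP-D3(BJ)/def2-SVP in the gas phase for the 2-methoxyphenyl member, 15.6 kcal/mol, and that for the cyanomethyl member, 15.3 kcal/mol, are about the same.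

How does the C2-S8 distance at the transition state go with the barrier in this pair?

In this pair the lower barrier in electronic energy above the reactant at its lowest located minimum at ωB97M-V/def2-TZVP//B3LYP-D3(BJ)/def2-SVP in the gas phase goes with the longer C2-S8 distance at the transition state.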